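Which bonds have to be made and broken here: `CC(C)C[C:4]1=[CH:2][CH2:11][CH:3]=[C:9](C)[CH2:6]1>>CC(C)C[c:4]1[cH:2][cH:11][cH:3][c:9](C)[cH:6]1.[H][H]`?

The step drawn here, read from left to right, is a loss of dihydrogen from a cyclohexa-1,4-diene to an arene.

Let us take them in turn. The one bond to make is H11-H6, between two hydrogens that start on separate carbons. The two to break are H11-C11 and C6-H6. The reactant, `C[C:9]1=[CH:3][CH2:11][CH:2]=[C:4](CC(C)C)[CH2:6]1`, is a six-membered ring. C4-C2 and C3-C9 are its two double bonds, and C11-C3, C11-C2, C9-C6 and C6-C4 are its single bonds. C11 and C6 are the two ring carbons that carry two hydrogens each, and they stand opposite each other across the ring. H11 is one of the pair on C11 and H6 one of the pair on C6. C11 lies between C2 and C3, which bear one hydrogen each. C6 lies between C4, which bears the isobutyl group, and C9, which bears the methyl group. The products are `Cc1cccc(CC(C)C)c1`, whose six ring bonds are drawn as arene bonds, and `[H][H]`.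

The geometries are those optimised in the gas phase, and a solvent model enters by single-point energies on them; as its zero a barrier has the reactant at its lowest located minimum; barriers are told in electronic energy, at B3LYP-D3(BJ)/def2-SVP. This step has a barrier of 46.6 kcal/mol in the gas phase and one of 46.3 kcal/mol in a conductor-like polarizable continuum model of toluene, a shift of -0.3 kcal/mol with the change of medium. Among the steps counted for the class, 117 in all, this change of medium moves the barrier by -0.2 kcal/mol in the median; -0.3 kcal/mol to -0.1 kcal/mol covers eight of ten steps; this step is one of the counted; it lies at the lower edge of that span. Should a further step of the class come up, the estimate of the barrier in the conductor-like model of toluene is the value in the gas phase less 0.2 kcal/mol; that estimate has a margin of 0.1 kcal/mol, the span's greatest distance from the median; the margin is on the shift alone, not on how true the continuum model is. Taking this step as the case, 46.6 kcal/mol less 0.2 kcal/mol is 46.4 kcal/mol; the calculation in the conductor-like model of toluene gives 46.3 kcal/mol, a distance of 0.1 kcal/mol, inside the margin; had nothing been taken off, 0.3 kcal/mol would lie between the two.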